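Let us put the two structures on the board, `C[O:5][CH:9](N)/[C:1](N)=[N:6]/O` on the left and `C[O:5][C:1]1(N)[N:6](O)[CH:9]1N` on the right, and start where the forecaster started. The forecaster pictured a shift of the methoxy oxygen from one carbon to its neighbour, coupled with the closing of a three-membered ring. It reasoned that O5 would sit as a bridge between C9 and C1 at the top of the path, partly bound to both. From that bridge the forecaster inferred a stretched distance from O5 to C1.

On the energy side, the forecaster argued that the product should lie above the open chain, and that the transition state should therefore look like the closed ring. The forecaster concluded that the transition state would be late. It reasoned that the contact between N6 and C9 should then have closed up a good way toward its final value. For the barrier, the forecaster thought that three demands would have to be paid at once: stretching a carbon-oxygen single bond, giving up the pi bond between carbon and nitrogen, and bending the chain into the small ring. The amino groups were expected to help somewhat, and the forecaster judged that the cost would still stand above what pericyclic reactions ask.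

Now we read the drawing ourselves. O5 carries a methyl group and is attached to C9, which also bears an amino group and a hydrogen. C9 is joined to C1, and C1 bears the second amino group and the double bond to N6, whose other substituent is a hydroxyl group. On the way to the product, C9-O5 breaks, C1-O5 forms and C9-N6 forms. The product ring as drawn has three members, C1, N6 and C9.

What does the saddle point look like? The optimised structure has a single imaginary frequency of 260i cm-1. We take the ring closure as our opening question, and there the geometry shows C9-N6 measuring 2.23 Å at the transition state, against C9-N6 measuring 1.50 Å at the product end of the path. The blind forecast of 1.85 Å for C9-N6 at the transition state was 0.38 Å too short. Next we ask where the oxygen is. Toward its new carbon we find C1-O5 measuring 1.58 Å. For this distance, the forecast of 1.95 Å for C1-O5 was 0.37 Å too long. On the side that the oxygen leaves, C9-O5 at the transition state, 2.38 Å, is longer than C1-O5, 1.58 Å.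

Distances are one way of asking how far things have come, and bond orders are another. A word on terms: by bond order is meant the Wiberg bond order in the IAO basis, by charge the IAO charge, at B3LYP-D3(BJ)/def2-SVP. For the departing oxygen, C9-O5 stands at 91% of its change in bond order at the transition state. For its arrival at the other carbon, C1-O5 stands at 68% of its change in bond order, and for the ring closure, C9-N6 stands at 19% of its change in bond order. Over the whole set, on average the three forming and breaking bonds stand at 59% of their change in bond order. That brings us to the place of the saddle point on the path: the blind forecast that the transition state would be late does not hold: the transition state is central.

We have left the energy for the end. Our convention: the level is M06-2X/def2-TZVP//B3LYP-D3(BJ)/def2-SVP in the gas phase and the energies are given in electronic energy, unless something else is named; a barrier is counted from the minimum at the reactant end of the path. Between the two ends the calculation finds a 27.6 kcal/mol reaction energy in electronic energy between the minima at the two ends of the path at M06-2X/def2-TZVP//B3LYP-D3(BJ)/def2-SVP in the gas phase. How high is the climb? With the simplest of the three treatments we get a barrier of 59.8 kcal/mol in electronic energy above the minimum at the reactant end of the path at B3LYP-D3(BJ)/def2-SVP in the gas phase. A second functional returns a barrier of 63.2 kcal/mol in electronic energy above the minimum at the reactant end of the path at ωB97M-V/def2-TZVP//B3LYP-D3(BJ)/def2-SVP in the gas phase. The value we judge by is a barrier of 66.2 kcal/mol in electronic energy above the minimum at the reactant end of the path at M06-2X/def2-TZVP//B3LYP-D3(BJ)/def2-SVP in the gas phase. The blind forecast of 58.0 kcal/mol for the barrier in electronic energy above the minimum at the reactant end of the path at M06-2X/def2-TZVP//B3LYP-D3(BJ)/def2-SVP in the gas phase was 8.2 kcal/mol too low.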